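Start with what sits on the reacting atoms in `C[CH:4]=[N+:9]=[N-:2]` and `C[C:1]#[C:3]c1ccoc1`. In the diazo partner, C4 carries a methyl group and one hydrogen. It is double-bonded to N9, which has a formal plus charge, and N9 is double-bonded to the end nitrogen N2, which has a formal minus charge. In the alkyne, the triple bond runs between C1 and C3. C1 carries a methyl group. C3 carries a furan ring, with one ring carbon between the point of attachment and the ring oxygen.

The drawn product is `C[C@@H:4]1[N:9]=[N:2][C:1](C)=[C:3]1c1ccoc1`, with both nitrogens inside a five-membered ring. Two bonds form: C4-C3 and N2-C1. C4-N9 drops to a single bond. C3-C1 is drawn triple on the left and double on the right, and N9-N2 is drawn double on both sides. C4 now has four different neighbours: a hydrogen, the methyl group, N9 and C3. The furan ring stays on C3, and the methyl group stays on C1.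

The step drawn here, read from left to right, is a 1,3-dipolar cycloaddition of a diazo compound to an alkyne.

What follows is electronic energy at B3LYP-D3(BJ)/def2-SVP in the gas phase, with each barrier counted from the complex of the two partners, wherever nothing else is named. Also, charges are IAO charges and bond orders are Wiberg bond orders in the IAO basis.

The pairs to watch are C4 with C3 and N2 with C1. At 1% of the stretch of the path in which the bonds change, the electronic energy at B3LYP-D3(BJ)/def2-SVP in the gas phase is 11.5 kcal/mol above the complex of the two partners, with C4-C3 at 2.66 Å (bond order 0.06), N2-C1 at 2.60 Å (0.06).

How high is the barrier on the way from the complex to the ring? The climb comes out as a 19.0 kcal/mol barrier above the complex of the two partners, in electronic energy at B3LYP-D3(BJ)/def2-SVP in the gas phase. Alongside it stands a 20.4 kcal/mol barrier above the complex of the two partners, in electronic energy at ωB97M-V/def2-TZVP//B3LYP-D3(BJ)/def2-SVP in the gas phase.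

Where does the transition state lie? The transition state comes at 31% of the stretch of the path in which the bonds change.

How far have the bond changes come at that saddle point? Judged by how far the bond changes have come at the transition state, 26% on average (under 40% early, over 60% late), the transition state is early; the per cent of the stretch says where it lies on the way, which is another measure.

The path runs in one stage.

In the drawn product, a single bond joins each of the two watched pairs. What do C4 with C3 and N2 with C1 show near the close of the stretch in which the bonds change? At 98% of the stretch of the path in which the bonds change, the electronic energy at B3LYP-D3(BJ)/def2-SVP in the gas phase is 36.5 kcal/mol below the complex of the two partners, with C4-C3 at 1.55 Å (bond order 0.97), N2-C1 at 1.53 Å (1.01).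

The point at 98% of that stretch is not the path's end: its energy stands 13.6 kcal/mol above the minimum at the product end of the path. The calculation gives a -50.1 kcal/mol reaction energy between the minima at the two ends of the path, in electronic energy at B3LYP-D3(BJ)/def2-SVP in the gas phase.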